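This case starts at the reactant end of the path, with the partners and the product as drawn: `CC[CH:4]=[N+:5]=[N-:1].CCC[C:6]#[N:7]>>CCC[C:6]1=[N:7][N:1]=[N:5][C@H:4]1CC`. As drawn, from left to right, this step is a 1,3-dipolar cycloaddition of a diazo compound to a cyano group. The diazo compound holds a chain of three atoms, C4, N5 and N1, with a formal positive charge on N5 and a formal negative charge on N1. C4 carries one hydrogen and an ethyl group. The other partner offers the cyano group, C6 triple-bonded to N7, with a propyl group on C6.

Reading across the arrow, two bonds form: C4-C6 and N1-N7. They join the ends of the three-atom chain to the two atoms of the cyano group, so a five-membered ring closes, made of C4, N5, N1, N7 and C6, with the three nitrogen atoms in a row. The formal charges are gone in the drawn product. C4-N5, double as drawn in the reactant, drops to a single bond, and C6-N7, triple in the reactant, stands as a double bond in the product. N5-N1 is drawn double on both sides. C4, bonded in the product to N5, C6, hydrogen and the ethyl group, is a stereocentre as drawn.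

At the transition state, the reacting atoms form a ring of five atoms. For the changing bonds, bond orders are Wiberg bond orders in the IAO basis. Where on the path does the transition state lie? The transition state is reached at 40% of the stretch of the path in which the bonds change. On the scale of bond order, how far have the forming bonds C4-C6 and N1-N7 come at that point? The two forming bonds have made 34% of their change in bond order at the transition state, on average: by that measure (under 40% early, over 60% late) it is early; where it lies on the way, in per cent of the stretch, is another measure.

For the heights along the path, unless something else is named, an energy here is an electronic energy at B3LYP-D3(BJ)/def2-SVP in the gas phase and a barrier is counted from the complex of the two partners. How high is the saddle point? The climb comes out as a 23.8 kcal/mol barrier above the complex of the two partners, in electronic energy at B3LYP-D3(BJ)/def2-SVP in the gas phase. Beside it stands a 25.4 kcal/mol barrier above the complex of the two partners, in electronic energy at ωB97M-V/def2-TZVP//B3LYP-D3(BJ)/def2-SVP in the gas phase. The path has a single stage.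

For the next point, the atoms to look at are C4 and C6, then N1 and N7. 52% into the stretch of the path in which the bonds change, the electronic energy at B3LYP-D3(BJ)/def2-SVP in the gas phase stands at 20.9 kcal/mol above the complex of the two partners; C4-C6 is 1.83 Å long (bond order 0.64), N1-N7 is 2.23 Å long (0.42). The same atoms, C4 with C6 and N1 with N7, are the ones to read at the last point considered here. 97% into that stretch the energy stands at -1.4 kcal/mol; C4-C6 is 1.52 Å long (bond order 0.96), N1-N7 is 1.59 Å long (0.92). The point at 97% of that stretch is not the path's end: its energy stands 4.8 kcal/mol above the minimum at the product end of the path. The calculation gives a -6.2 kcal/mol reaction energy between the minima at the two ends of the path, in electronic energy at B3LYP-D3(BJ)/def2-SVP in the gas phase.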